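The forecaster had the two drawn structures, the list of bonds that change, the method and the medium. It had no geometry of the saddle point and no energy.

The reactant is `C=[C:8]([N:2]=[C:1](O)O)[C:4](C)=O` and the product is `C=[C:8]=[N:2][C:1](O)(O)[C:4](C)=O`. In the reactant the acetyl carbon C4 is bonded to C8, which also carries a terminal methylene group and the nitrogen N2. N2 is double-bonded to C1, and C1 bears two hydroxyl groups. Between the two drawings C4-C8 breaks and C1-C4 forms. In the product C1 has four single bonds, and C8 sits between the methylene carbon and N2 with a double bond to each. The reacting atoms C1, N2, C8 and C4 make up a ring of four at the saddle point.

The forecaster reasoned that C1 should accept a carbon nucleophile readily. It thought that C4 would itself be electrophilic, so that the new bond would have to be built from the electron pair of the old one. The forecaster judged that such an ill-suited pairing should keep the barrier up. The forecaster argued that the four-centre arrangement would add to the cost. It expected some help from the methylene group on C8, since the electrons set loose there could go into the new cumulated double bond. The forecaster judged that the product would be poorly stabilised and should lie above the reactant, so that the transition state should look like the product. It therefore expected the forming bond to be shorter than the breaking one at the saddle point.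

Now the geometry. The calculation gives lengths of 1.99 Å for C1-C4 and 2.01 Å for C4-C8 at the transition state. To say what the next figures mean: the bond orders are of Wiberg's kind, in the IAO basis and the charges are IAO charges, at B3LYP-D3(BJ)/def2-SVP on the data set's geometries. The calculation gives a C1-C4 bond order of 0.36 at the transition state and a C4-C8 bond order of 0.38. On how far each has come: C1-C4 stands at 40% of its change in bond order, and C4-C8 stands at 62% of its change in bond order. The two bonds to nitrogen show a C8-N2 bond order of 1.40 and a C1-N2 bond order of 1.23. For the pair of changing carbon-carbon bonds, on average the two forming and breaking bonds stand at 51% of their change in bond order.

Next, how high the saddle point lies. For the energies, the level is B3LYP-D3/TZVP in the gas phase and the energies are given in electronic energy, unless something else is named; a barrier is counted from the reactant as the data set optimised it on its own. The saddle point and the energies, at B3LYP-D3/TZVP, come from the RGD1 data set, which assigned the saddle point to this reaction with a trained classifier and reports no path followed from it at a DFT level; ours, on the data set's geometries, are the bond orders and charges, at B3LYP-D3(BJ)/def2-SVP. The calculation gives a 93.7 kcal/mol barrier in electronic energy at B3LYP-D3/TZVP in the gas phase (above the reactant as the data set optimised it on its own). Between the two sides it gives a 22.2 kcal/mol reaction energy in electronic energy at B3LYP-D3/TZVP in the gas phase (between the molecules of the two sides, each as the data set optimised it on its own). For the way back it gives a reverse barrier of 71.5 kcal/mol in electronic energy at B3LYP-D3/TZVP in the gas phase (above the product as the data set optimised it on its own).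

That leaves the verdicts, item by item. On the forming bond: the blind forecast of 1.95 Å for C1-C4 at the transition state came out 0.04 Å too short, which counts as a hit. On the breaking bond: the forecast of 2.05 Å for C4-C8 came out 0.04 Å too long, which counts as a hit. On the place of the transition state: the blind forecast that the transition state would be late does not hold: this is a central transition state. On the barrier: the blind forecast of 40.0 kcal/mol for the barrier in electronic energy at B3LYP-D3/TZVP in the gas phase (above the reactant as the data set optimised it on its own) came out 53.7 kcal/mol too low.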